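Which bonds have to be made and broken in `FC(F)(F)[C:2]([O:3][C@H:4](C1CC1)[CH:1]=[CH2:6])=[NH:7]>>FC(F)(F)[C:2](=[O:3])[NH:7][CH2:6]/[CH:1]=[CH:4]/C1CC1`?

N7-C6 has to be made and O3-C4 has to be broken. The step drawn here, read from left to right, is a [3,3]-sigmatropic rearrangement of an allylic imidate to an amide (the Overman type). On the left stands the imidate `[CH2:6]=[CH:1][C@H:4]([O:3][C:2](=[NH:7])C(F)(F)F)C1CC1`. Its C2 carries a trifluoromethyl group, a double bond to N7 and a single bond to O3, and N7 bears one hydrogen. O3 is joined to C4, a stereocentre that bears one hydrogen, a cyclopropyl ring and a vinyl group, in which C1 is double-bonded to the terminal methylene carbon C6. On the right stands the amide `[O:3]=[C:2]([NH:7][CH2:6]/[CH:1]=[CH:4]/C1CC1)C(F)(F)F`. Two further bonds around the oxygen and nitrogen change as drawn: C2-O3 rises to a double bond and N7-C2 drops to a single bond. In the carbon chain, C4-C1 rises to a double bond and C1-C6 drops to a single bond. N7 in the amide bears one hydrogen and is joined to C2 and to C6, now a methylene group between N7 and C1. C4, the stereocentre on the left, is an alkene carbon on the right, bearing one hydrogen and the cyclopropyl ring, and its double bond is drawn trans.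

Electronic energies in the gas phase are used throughout; reaction energies are differences between the reactant and the product, each at its lowest located minimum; both levels are run on one set of geometries, from B3LYP-D3(BJ)/def2-SVP. This step's reaction energy reads -19.4 kcal/mol at B3LYP-D3(BJ)/def2-SVP and -16.4 kcal/mol at ωB97M-V/def2-TZVP, a shift of +3.0 kcal/mol. In this class, with 279 steps counted, the same change of level shifts the reaction energy by +2.6 kcal/mol in the median, by +0.6 kcal/mol to +4.7 kcal/mol in eight of ten; this step is among those counted and lies inside that span. Given a further step of the class, its reaction energy at B3LYP-D3(BJ)/def2-SVP plus 2.6 kcal/mol stands for the one at ωB97M-V/def2-TZVP, usually to within 2.1 kcal/mol, as far as that span reaches from the median; the margin tells how well the one level can stand in for the other in this class, not how accurate either is. On this step: -19.4 kcal/mol plus 2.6 kcal/mol gives -16.8 kcal/mol, where ωB97M-V/def2-TZVP gives -16.4 kcal/mol, a gap of 0.4 kcal/mol, inside the margin.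

How often such an estimate holds was counted on some computed cases of the class; for further cases it may hold less often.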